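Two bonds have to be made in `CC(=O)[C:9]#[N+:8][O-:1].CC[C:7]#[CH:2]>>CC[c:7]1[o:1][n:8][c:9](C(C)=O)[cH:2]1`, and none breaks as drawn: C9-C2 forms between the carbon of the nitrile oxide and the terminal carbon of the alkyne, and O1-C7 forms between the oxygen of the nitrile oxide and the inner carbon of the alkyne. One molecule is a nitrile oxide, in which C9 is triple-bonded to N8, N8 carries a positive formal charge, and O1, single-bonded to N8, carries a negative one. An acetyl group sits on C9. The other molecule is a terminal alkyne, with a triple bond between C2 and C7. C2 carries one hydrogen and C7 carries an ethyl group. In the same step C9-N8 drops to a double bond and C2-C7 drops to a double bond. The product is an isoxazole: O1, N8, C9, C2 and C7 now stand in one new five-membered ring, and N8 and O1 have lost their formal charges.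

Of this reaction's class 42 reactions are computed by us and summarised on a card (the numbers of one class's reactions, counted together); each is, as drawn, a 1,3-dipolar cycloaddition of a nitrile oxide to an alkyne; these reactions all pair a nitrile oxide with a terminal alkyne; where a reaction has more than one path, the card counts the one that bonds the substituted carbon of the alkyne to the oxygen end of the dipole. Electronic energies throughout, at ωB97M-V/def2-TZVP//B3LYP-D3(BJ)/def2-SVP in the gas phase; barriers are measured from the separated molecules. The card's barriers have a median of 11.2 kcal/mol; eight of ten lie between 8.6 kcal/mol and 14.7 kcal/mol. Tried on its own members, each left out in turn, the median of the others misses the calculated barrier by 2.3 kcal/mol on the mean; 50% of these estimates lie within two kcal/mol. The other members' median gives this reaction 11.3 kcal/mol. This reaction's barrier from the calculation itself is 9.8 kcal/mol. This barrier lies inside the span in which eight of ten of the card's barriers lie. The estimate stands 1.5 kcal/mol too high, which is smaller than the 2.3 kcal/mol that the card errs by on the mean. At the saddle point, C9-C2 spans 2.10 Å to 2.21 Å over the card's middle eight tenths, is estimated at 2.16 Å and calculated at 2.15 Å; O1-C7 spans 2.39 Å to 3.02 Å over the card's middle eight tenths, is estimated at 2.68 Å and calculated at 2.71 Å.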